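I begin with the drawing: `COC(OC)[C:7](/[CH:2]=[N:4]/C)=[C:8](\C)[CH3:9]>>COC(OC)/[C:7](=[CH:2]/[NH:4]C)[C:8](C)=[CH2:9]`. C7 carries a carbon with two methoxy groups. C8 carries two methyl groups, and one of them is C9, which holds H9. N4 carries a methyl group. C2 carries one hydrogen.

Now I read the changes. H9 leaves C9 and lands on N4, and the N-H bond forms. C9-C8 rises to a double bond. C7-C2 rises to a double bond. C8-C7 drops to a single bond. C2-N4 drops to a single bond.

The step drawn here, read from left to right, is a [1,5] sigmatropic shift of hydrogen from a methyl group, cis to the imine carbon and facing the lone pair of nitrogen, to the nitrogen of a 1-azadiene, giving a dienamine.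

What height comes with this? The forecaster reasoned that all-carbon chains would pay for a strong carbon-hydrogen bond and scant charge stabilisation. Nitrogen at the end of the chain should help somewhat, since it is more electronegative and its lone pair would make the migrating hydrogen slightly protic. The groups on C7 and C8 should be mere spectators. The forecaster expected a barrier somewhat below the all-carbon case.

And the balance of the step? An imine turning into an enamine should normally cost energy. Trading a tetrasubstituted alkene for a terminal one should cost more, and the extended conjugation should repay part of that. The forecaster expected a step that ends uphill.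

I fix my convention now. The setting, unless another is named: electronic energy, ωB97M-V/def2-TZVP//B3LYP-D3(BJ)/def2-SVP, the gas phase, with a barrier measured from the reactant at its lowest located minimum.

The saddle point stands at a barrier that comes to 28.4 kcal/mol in electronic energy above the reactant at its lowest located minimum at ωB97M-V/def2-TZVP//B3LYP-D3(BJ)/def2-SVP in the gas phase. On that height, the blind forecast of 33.0 kcal/mol for the barrier in electronic energy above the reactant at its lowest located minimum at ωB97M-V/def2-TZVP//B3LYP-D3(BJ)/def2-SVP in the gas phase turned out 4.6 kcal/mol too high.

But I can quote this saddle point in other kinds of energy. I take zero-point energy next, which gives a barrier that comes to 25.6 kcal/mol in electronic energy with zero-point energy above the reactant at its lowest located minimum at ωB97M-V/def2-TZVP//B3LYP-D3(BJ)/def2-SVP in the gas phase. Enthalpy comes with a barrier that comes to 25.0 kcal/mol in enthalpy above the reactant at its lowest located minimum at ωB97M-V/def2-TZVP//B3LYP-D3(BJ)/def2-SVP in the gas phase.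

The free energy of activation is the gap in free energy between the saddle point and the reactant, the quantity that enters a rate expression.

I write down a barrier that comes to 26.5 kcal/mol in free energy (harmonic, 1 atm) above the reactant at its lowest located minimum at ωB97M-V/def2-TZVP//B3LYP-D3(BJ)/def2-SVP in the gas phase. Treating the low modes gives a barrier that comes to 26.3 kcal/mol in free energy (low modes after Grimme, 1 atm) above the reactant at its lowest located minimum at ωB97M-V/def2-TZVP//B3LYP-D3(BJ)/def2-SVP in the gas phase. Changing the standard state gives a barrier that comes to 26.5 kcal/mol in free energy (harmonic, 1 M) above the reactant at its lowest located minimum at ωB97M-V/def2-TZVP//B3LYP-D3(BJ)/def2-SVP in the gas phase. Both changes at once give a barrier that comes to 26.3 kcal/mol in free energy (low modes after Grimme, 1 M) above the reactant at its lowest located minimum at ωB97M-V/def2-TZVP//B3LYP-D3(BJ)/def2-SVP in the gas phase.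

Now I keep the structures and change the method. With the saddle point and the minima on both sides kept as optimised at B3LYP-D3(BJ)/def2-SVP, the barrier in electronic energy above the reactant at its lowest located minimum in the gas phase comes to 24.2 kcal/mol at B3LYP-D3(BJ)/def2-SVP, 28.7 kcal/mol at B3LYP/6-31G(d), 22.2 kcal/mol at PBE0-D3(BJ)/def2-SVP and 28.4 kcal/mol at ωB97M-V/def2-TZVP. I compare each with the method of the geometry. Going from B3LYP-D3(BJ)/def2-SVP to B3LYP/6-31G(d)//B3LYP-D3(BJ)/def2-SVP, in electronic energy in the gas phase, raises the barrier, counted from the reactant at its lowest located minimum, by 4.5 kcal/mol. Going from B3LYP-D3(BJ)/def2-SVP to PBE0-D3(BJ)/def2-SVP//B3LYP-D3(BJ)/def2-SVP, in electronic energy in the gas phase, lowers the barrier, counted from the reactant at its lowest located minimum, by 2.0 kcal/mol.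

Last, where does the step lead? The geometry's own method has a reaction energy of -0.7 kcal/mol in electronic energy between the minima at the two ends of the path at B3LYP-D3(BJ)/def2-SVP in the gas phase. The path ends with a reaction energy of 0.0 kcal/mol in electronic energy between the minima at the two ends of the path at ωB97M-V/def2-TZVP//B3LYP-D3(BJ)/def2-SVP in the gas phase. The calculation also has a reaction energy of 1.2 kcal/mol in electronic energy between the reactant and the product, each at its lowest located minimum at ωB97M-V/def2-TZVP//B3LYP-D3(BJ)/def2-SVP in the gas phase. The blind forecast of 4.0 kcal/mol for the reaction energy in electronic energy between the reactant and the product, each at its lowest located minimum at ωB97M-V/def2-TZVP//B3LYP-D3(BJ)/def2-SVP in the gas phase turned out 2.8 kcal/mol too high.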